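`[CH:1]#[N+:4][NH-:8].CN(c1ccccc1)[C:6]#[N:2]`

The bonds to make are C1-N2 and N8-C6, and the drawing asks us to break none outright. Here is the step on the board: `[CH:1]#[N+:4][NH-:8].CN(c1ccccc1)[C:6]#[N:2]>>CN(c1ccccc1)[c:6]1[nH:8][n:4][cH:1][n:2]1`. The step drawn here, read from left to right, is a 1,3-dipolar cycloaddition of a nitrile imine to a nitrile.

Let us read the structures slowly. The three-atom chain runs C1, N4, N8, with a formal plus charge on N4 and a formal minus charge on N8. In the other molecule, C6 and N2 make up the cyano group, and C6 is bonded to a nitrogen that carries a methyl and a phenyl group. C1 has to reach N2, and N8 has to reach C6. At the transition state, the reacting atoms form a ring of five atoms.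

Now, what do we mean when we say "the barrier" of this step? We have one saddle point and several ways of quoting it. How high does it stand in bare electronic energy? Where does that number go once vibrations and heat come in? Where does it go in free energy? What do the treatment of the low modes and the choice of standard state do to it?

We fix our convention on the board now: energies are given in electronic energy at ωB97M-V/def2-TZVP//B3LYP-D3(BJ)/def2-SVP in the gas phase, unless something else is named, and a barrier is counted from the separated molecules. For this saddle point, the calculation gives a barrier in electronic energy above the separated molecules at ωB97M-V/def2-TZVP//B3LYP-D3(BJ)/def2-SVP in the gas phase that comes to 9.5 kcal/mol.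

We start our walk from that bare number. Zero-point energy is the energy of vibration that a molecule keeps even in its lowest vibrational state. With this term included, we write down a barrier in electronic energy with zero-point energy above the separated molecules at ωB97M-V/def2-TZVP//B3LYP-D3(BJ)/def2-SVP in the gas phase that comes to 10.8 kcal/mol. As a shift, going from electronic energy to electronic energy with zero-point energy at B3LYP-D3(BJ)/def2-SVP in the gas phase raises the barrier, counted from the separated molecules, by 1.3 kcal/mol.

Enthalpy is the next entry on the board, and here we have a barrier in enthalpy above the separated molecules at ωB97M-V/def2-TZVP//B3LYP-D3(BJ)/def2-SVP in the gas phase that comes to 10.2 kcal/mol. Going from electronic energy to enthalpy at B3LYP-D3(BJ)/def2-SVP in the gas phase moves the barrier, counted from the separated molecules, by 0.7 kcal/mol, which counts as about the same.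

Then we turn to free energy, where the calculation has a barrier in free energy (harmonic, 1 atm) above the separated molecules at ωB97M-V/def2-TZVP//B3LYP-D3(BJ)/def2-SVP in the gas phase that comes to 22.1 kcal/mol. Going from electronic energy to free energy (harmonic, 1 atm) at B3LYP-D3(BJ)/def2-SVP in the gas phase raises the barrier, counted from the separated molecules, by 12.6 kcal/mol.

The low modes come next, and for them we write a barrier in free energy (low modes after Grimme, 1 atm) above the separated molecules at ωB97M-V/def2-TZVP//B3LYP-D3(BJ)/def2-SVP in the gas phase that comes to 22.8 kcal/mol.

That leaves the standard state. Here the board carries a barrier in free energy (harmonic, 1 M) above the separated molecules at ωB97M-V/def2-TZVP//B3LYP-D3(BJ)/def2-SVP in the gas phase that comes to 20.2 kcal/mol. Beside it we put a barrier in free energy (low modes after Grimme, 1 M) above the separated molecules at ωB97M-V/def2-TZVP//B3LYP-D3(BJ)/def2-SVP in the gas phase that comes to 20.9 kcal/mol.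

Where does the step lead? The path has a reaction energy of -77.0 kcal/mol in electronic energy between the minima at the two ends of the path at B3LYP-D3(BJ)/def2-SVP in the gas phase. It also has a reaction energy of -80.6 kcal/mol in electronic energy between the minima at the two ends of the path at ωB97M-V/def2-TZVP//B3LYP-D3(BJ)/def2-SVP in the gas phase.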